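`C[B:6](C)[O:8][CH:4]=[CH2:5].COC(=O)OC[CH:2]=[O:3]`

Start with the bonds C5-C2, B6-O3 and O8-B6, and find their atoms in the reaction as drawn: `C[B:6](C)[O:8][CH:4]=[CH2:5].COC(=O)OC[CH:2]=[O:3]>>COC(=O)OC[C@H:2]([CH2:5][CH:4]=[O:8])[O:3][B:6](C)C`. The step drawn here, read from left to right, is an aldol addition of a boron enolate to an aldehyde over a ring of six in which boron passes from the enolate's oxygen to the aldehyde's. What do you have on the left? In the enolate, C5 is a methylene end, doubly bonded to C4. C4 carries one hydrogen and O8, and O8 is bonded to B6, which also bears two methyl groups. In the aldehyde, C2 is doubly bonded to O3 and carries one hydrogen and a methylene group, and that methylene is bonded through an oxygen to a methyl carbonate group. And on the right? You have a single molecule, drawn with a defined configuration at C2. Which bonds are new? C5-C2 and B6-O3 are new, and O8-B6 is lost. O3-C2 drops to a single bond, C5-C4 drops to a single bond, and C4-O8 rises to a double bond. What does each reacting atom carry now? C2 bears hydrogen, O3, C5 and the methylene of the carbonate side chain. C5 is a methylene between C2 and C4, C4 with O8 forms an aldehyde end, and O3 bears B6 with its two methyl groups. Electronic energies in the gas phase are used throughout; the two levels differ in how the energy is computed, not in the structures: the geometries are those of B3LYP-D3(BJ)/def2-SVP; by reaction energy is meant the difference between the separate, relaxed molecules of the two sides. This step's reaction energy is -29.7 kcal/mol at M06-2X/def2-TZVP and -30.4 kcal/mol at ωB97M-V/def2-TZVP, a shift of -0.7 kcal/mol. In this class, with 70 steps counted, the median shift is -0.8 kcal/mol, with eight of ten between -1.3 kcal/mol and -0.2 kcal/mol; among those counted, this step lies inside that span. Given a further step of the class, its reaction energy at M06-2X/def2-TZVP less 0.8 kcal/mol stands for the one at ωB97M-V/def2-TZVP, allowing 0.6 kcal/mol, that span's farthest reach from its median; such a margin covers the move from one level to the other and says nothing of the error left at the second; in this class the margin exceeds half of the median shift (0.6 kcal/mol against 0.8 kcal/mol): eight of ten counted steps shift the same way, by anything from -1.3 kcal/mol to -0.2 kcal/mol, so the rule gives the direction rather than the size. On this step: -29.7 kcal/mol less 0.8 kcal/mol gives -30.5 kcal/mol, against -30.4 kcal/mol at ωB97M-V/def2-TZVP, 0.1 kcal/mol away, inside the margin; if the 0.8 kcal/mol is left out, the gap comes to 0.7 kcal/mol.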